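The question is which atoms bond to which in `C[N:8]=[N+:3]=[N-:1].c1cc([C:7]#[CH:6])ccn1>>C[n:8]1[n:3][n:1][cH:6][c:7]1-c1ccncc1`, and what sits at each reacting atom. A methyl group sits on N8 of `C[N:8]=[N+:3]=[N-:1]`; N3, next to it, bears the formal positive charge, and N1, at the open end of the chain, bears the formal negative charge. In `[CH:6]#[C:7]c1ccncc1`, C7 carries the pyridine ring, attached through the ring carbon opposite the ring nitrogen, and C6 carries a hydrogen. The step drawn here, read from left to right, is a 1,3-dipolar cycloaddition of an azide to an alkyne. Two bonds form: N8-C7 joins the methyl-bearing nitrogen to the pyridine-bearing carbon, and N1-C6 joins the end nitrogen to the hydrogen-bearing carbon. The three azide nitrogens and the two alkyne carbons make up the five-membered ring of `C[n:8]1[n:3][n:1][cH:6][c:7]1-c1ccncc1`, which as drawn carries no formal charges. In this ring the methyl group and the pyridine ring stand on adjacent atoms. C7-C6, drawn triple in the alkyne, is a ring bond of the product, and N3-N1 is another. Every barrier is taken from the separated molecules; all barriers rest on electronic energies from B3LYP-D3(BJ)/def2-SVP; every structure stays as optimised in the gas phase; a solvent model changes the energy alone. This step has a barrier of 12.8 kcal/mol in the gas phase and one of 14.0 kcal/mol in a conductor-like polarizable continuum model of toluene; the shift with the change of medium is +1.2 kcal/mol. Looking at all 486 counted steps of this class, the same change of medium shifts the barrier by +1.1 kcal/mol in the median, and by +0.6 kcal/mol to +1.7 kcal/mol in eight of ten; this step, itself counted, lies within that span. Turning to a further step of this class, add 1.1 kcal/mol to the value in the gas phase, and the result estimates that step's barrier in the conductor-like model of toluene; that estimate has a margin of 0.6 kcal/mol (so far does the span reach from its median); such a margin leaves the continuum model's own error aside; more than half of the median shift is margin here (0.6 kcal/mol of 1.1 kcal/mol): the direction carries to a further step, the size much less so. Carried out on this step, the rule gives 12.8 kcal/mol plus 1.1 kcal/mol, that is 13.9 kcal/mol; in the conductor-like model of toluene the calculation finds 14.0 kcal/mol; the gap, 0.1 kcal/mol, lies inside the margin; had nothing been added, 1.2 kcal/mol would lie between the two.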